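`N[C:1](C/[CH:8]=[CH:6]\O)=[O:2]`

Two bonds have to be made in this step: C1-C8 forms and C6-O2 forms. No bond is broken outright. In the labelled reactant `N[C:1](C/[CH:8]=[CH:6]\O)=[O:2]`, C1 is the amide carbon, O2 its carbonyl oxygen, and C8 and C6 are the two alkene carbons, with a hydroxyl group on C6 and a methylene group between C8 and C1. The drawn structures show that C6-C8 drops to a single bond and that C1-O2 drops to a single bond as well. The product `N[C@:1]12C[C@H:8]1[C@@H:6](O)[O:2]2` is bicyclic: a three-membered carbon ring made of C1, the methylene carbon and C8, joined along C1-C8 to a four-membered ring made of C1, C8, C6 and O2. At the saddle point the reacting atoms form a ring of four atoms.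

The saddle point and the minima on both sides of it were optimised at B3LYP-D3(BJ)/def2-SVP, and every other level discussed below is a single point on those geometries. Two questions are then open. How high is the barrier at the level of the geometries, and what do the other two levels give for it? And how does the product minimum stand against the reactant minimum at each of the three?

A word on convention comes before any energy: what follows is electronic energy at B3LYP-D3(BJ)/def2-SVP in the gas phase wherever nothing else is named, with each barrier counted from the minimum at the reactant end of the path. For the climb to the saddle point, the barrier in electronic energy above the minimum at the reactant end of the path in the gas phase, always with the saddle point and the minima on both sides as optimised at B3LYP-D3(BJ)/def2-SVP, comes to 72.4 kcal/mol at B3LYP-D3(BJ)/def2-SVP, 69.4 kcal/mol at M06-2X/def2-TZVP and 68.6 kcal/mol at ωB97M-V/def2-TZVP.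

The reaction energies are taken in the same order of levels. The calculation gives a reaction energy of 55.6 kcal/mol in electronic energy between the minima at the two ends of the path at B3LYP-D3(BJ)/def2-SVP in the gas phase. Next comes a reaction energy of 46.5 kcal/mol in electronic energy between the minima at the two ends of the path at M06-2X/def2-TZVP//B3LYP-D3(BJ)/def2-SVP in the gas phase. The third level yields a reaction energy of 48.0 kcal/mol in electronic energy between the minima at the two ends of the path at ωB97M-V/def2-TZVP//B3LYP-D3(BJ)/def2-SVP in the gas phase.

What remains is the displacement of the barrier against the level of the geometries. For the second level of the series, set against B3LYP-D3(BJ)/def2-SVP, M06-2X/def2-TZVP//B3LYP-D3(BJ)/def2-SVP lowers the barrier, counted from the minimum at the reactant end of the path, by 3.0 kcal/mol, both in electronic energy in the gas phase. For the third, set against B3LYP-D3(BJ)/def2-SVP, ωB97M-V/def2-TZVP//B3LYP-D3(BJ)/def2-SVP lowers the barrier, counted from the minimum at the reactant end of the path, by 3.8 kcal/mol, both in electronic energy in the gas phase.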